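`CO[C:7](=[O:8])[CH-:3][N+:1]#[C:6]c1ccc(F)cc1`

One bond to make: C6-O8. Nothing to break. I write the step down as drawn: `CO[C:7](=[O:8])[CH-:3][N+:1]#[C:6]c1ccc(F)cc1>>CO[c:7]1[o:8][c:6](-c2ccc(F)cc2)[n:1][cH:3]1`.

As drawn, from left to right, this step is a ring closure of a C-acyl nitrile ylide to an oxazole.

I read the left side atom by atom. C3 carries the negative charge and one hydrogen. It stands between N1 and the ester carbon C7. N1 carries the positive charge and is drawn triple to C6. C6 has two neighbours, N1 and the fluorinated aryl ring. C7 has three neighbours: C3, the carbonyl oxygen O8 and the oxygen of the methoxy group.

Now the right side. The oxazole is a five-membered ring. I walk round it: O8, C6, N1, C3, C7, and back to O8. So C6-O8 closes the ring. The groups stay where they are: the hydrogen on C3, the methoxy group on C7, the fluorinated ring on C6. C6-N1 is drawn triple on the left and stands in the ring on the right. C7-O8 is drawn double on the left, C3-C7 single, and both stand in the ring on the right.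

That is my atom map, and I commit to it. The pair to watch along the path is C6 and O8. I fix my terms now. Here the level is B3LYP-D3(BJ)/def2-SVP in the gas phase, energies are told in electronic energy and a barrier is measured from the minimum at the reactant end of the path, save where something else is named. The bond orders are of Wiberg's kind, in the IAO basis and the charges are IAO charges.

I start with the pair C6 and O8 at the reactant side of the stretch. The point at 1% of the stretch of the path in which the bonds change has an electronic energy at B3LYP-D3(BJ)/def2-SVP in the gas phase of 5.7 kcal/mol above the minimum at the reactant end of the path, with 2.56 Å for C6-O8 (bond order 0.09).

Where does the transition state lie? The transition state lies at 33% of the stretch of the path in which the bonds change.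

How high does the path go? The calculation gives it a 7.1 kcal/mol barrier above the minimum at the reactant end of the path, in electronic energy at B3LYP-D3(BJ)/def2-SVP in the gas phase. Right beside it stands a 7.1 kcal/mol barrier above the minimum at the reactant end of the path, in electronic energy at ωB97M-V/def2-TZVP//B3LYP-D3(BJ)/def2-SVP in the gas phase.

How far has C6-O8 come at the transition state? Early or late is judged here by the bond order: the forming bond has come 18% of its way at the transition state (early under 40%, late over 60%), which makes it early; the place on the way, in per cent of the stretch, is a second measure.

Where on the stretch is the midpoint of the change in C6-O8? C6-O8 reaches half of its change at 64% of the stretch of the path in which the bonds change. The path runs in one stage.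

I go on to the far side of the stretch and look at C6 and O8 once more. The point at 99% of the stretch of the path in which the bonds change has an electronic energy at B3LYP-D3(BJ)/def2-SVP in the gas phase of 15.1 kcal/mol below the minimum at the reactant end of the path, with 1.46 Å for C6-O8 (bond order 0.97).

The point at 99% of that stretch is not the path's end: its energy stands 7.8 kcal/mol above the minimum at the product end of the path. The step has a -22.9 kcal/mol reaction energy between the minima at the two ends of the path, in electronic energy at B3LYP-D3(BJ)/def2-SVP in the gas phase.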